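As drawn, the diene `[CH2:8]=[CH:5]/[CH:1]=[CH:9]/SC` carries a methylthio group on C9 and ends in an unsubstituted methylene at C8. The alkene `C/[CH:2]=[CH:6]/C#N` has a methyl group on C2 and a cyano group on C6. Two bonds form, C8-C6 and C9-C2, and the product `CS[C@H]1C=CC[C@H](C#N)[C@H]1C` is a cyclohexene with the methylthio, methyl and cyano groups on three neighbouring ring carbons. At the transition state the reacting atoms form a ring of six, in the exo arrangement.

From the structures, the forecaster reasoned that the sulfur group should push electron density into the diene and that the cyano group should make the alkene a better acceptor. It thought that such a pairing would normally ease the reaction. The forecaster argued that the orientation asked about joins the ends the weaker way round, and it expected this and the methyl group to cancel the gain. For the reaction energy, the forecaster expected a clear release from trading two pi bonds for two single bonds, and it reasoned that three adjacent substituents and the lost conjugation of sulfur with the diene would trim it.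

For the numbers a convention is needed: what follows is electronic energy at ωB97M-V/def2-TZVP on geometries from B3LYP-D3(BJ)/def2-SVP in the gas phase wherever nothing else is named, with each barrier counted from the separated molecules. The saddle point then stands as a 19.9 kcal/mol barrier in electronic energy above the separated molecules at ωB97M-V/def2-TZVP//B3LYP-D3(BJ)/def2-SVP in the gas phase. On the height of this climb, the blind forecast of 22.0 kcal/mol for the barrier in electronic energy above the separated molecules at ωB97M-V/def2-TZVP//B3LYP-D3(BJ)/def2-SVP in the gas phase came out 2.1 kcal/mol too high. The blind forecast of -35.0 kcal/mol for the reaction energy in electronic energy between the separate, relaxed molecules of the two sides at ωB97M-V/def2-TZVP//B3LYP-D3(BJ)/def2-SVP in the gas phase came out 7.6 kcal/mol too high.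

The same saddle point carries other numbers once the kind of energy is changed. With vibrational zero-point terms the calculation has a 22.0 kcal/mol barrier in electronic energy with zero-point energy above the separated molecules at ωB97M-V/def2-TZVP//B3LYP-D3(BJ)/def2-SVP in the gas phase. The enthalpy of activation is the difference between transition state and starting point after the thermal energy of motion and the pressure-volume term have been joined to the zero-point-corrected energy. Here it comes out as a 20.9 kcal/mol barrier in enthalpy above the separated molecules at ωB97M-V/def2-TZVP//B3LYP-D3(BJ)/def2-SVP in the gas phase. The next kind in the series is a 35.9 kcal/mol barrier in free energy (harmonic, 1 atm) above the separated molecules at ωB97M-V/def2-TZVP//B3LYP-D3(BJ)/def2-SVP in the gas phase. Treating the low modes differently leads to a 36.2 kcal/mol barrier in free energy (low modes after Grimme, 1 atm) above the separated molecules at ωB97M-V/def2-TZVP//B3LYP-D3(BJ)/def2-SVP in the gas phase. Changing the standard state of the harmonic value leaves a 34.0 kcal/mol barrier in free energy (harmonic, 1 M) above the separated molecules at ωB97M-V/def2-TZVP//B3LYP-D3(BJ)/def2-SVP in the gas phase.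

The remaining choice is the starting point of the count. Taken from the encounter of diene and alkene, the computed value is a 24.5 kcal/mol barrier in electronic energy above the complex of the two partners at ωB97M-V/def2-TZVP//B3LYP-D3(BJ)/def2-SVP in the gas phase. In free energy the same starting point yields a 28.6 kcal/mol barrier in free energy (harmonic, 1 M) above the complex of the two partners at ωB97M-V/def2-TZVP//B3LYP-D3(BJ)/def2-SVP in the gas phase.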